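Can you walk me through how this ring lets go of its nitrogen atoms, and how high the climb is?

Gladly. Start with the drawing, and read it slowly: `C[C@@H:8]1[CH:2]=[C:7](C(F)(F)F)[CH2:1][N:9]=[N:6]1>>C/[CH:8]=[CH:2]/[C:7](C(F)(F)F)=[CH2:1].[N:9]#[N:6]`.

The reactant is a six-membered ring with two neighbouring nitrogen atoms in it. Go round it by the labels. N6 is doubly bonded to N9. N6 is also bonded to C8, which carries a methyl group and a hydrogen. C8 is bonded to C2, and C2 is doubly bonded to C7. C7 bears the trifluoromethyl group. C7 is bonded to C1, a methylene group, and C1 closes the ring to N9. So the two ring carbons that hold nitrogen are unlike: C8 has the methyl group on it, and C1 has the trifluoromethyl group on its neighbour.

Now compare the two sides of the arrow. C8-N6 and C1-N9 break, and the two nitrogen atoms leave as dinitrogen, so N9-N6 rises to a triple bond. In the carbon chain that stays behind, C8-C2 rises to a double bond, C7-C1 rises to a double bond, and C2-C7 drops to a single bond.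

As drawn, from left to right, this step is a retro-Diels-Alder loss of dinitrogen from a 3,6-dihydropyridazine to a diene.

Before any numbers, let us hear how a forecaster reasoned from the structures alone. The forecaster reasoned that dinitrogen and a conjugated diene would supply a strong driving force. It concluded that the step would be strongly exothermic and that the transition state should sit on the reactant side of the path. The forecaster expected a single concerted event with no intermediate. It thought that the two carbon-nitrogen bonds would not have to lengthen equally. The forecaster argued that the methyl group on C8 should stabilise the partial radical or cationic character developing on that secondary, allylic carbon. The forecaster judged that electron deficiency at C1 would be disfavored next to the trifluoromethyl group on C7. The forecaster concluded that C8-N6 should change before C1-N9. The forecaster reasoned that the conjugation developing across C8, C2, C7 and C1 would only partly compensate at the transition state. It guessed a figure for the barrier from that.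

With those expectations in mind, let us walk along the path. The level is B3LYP-D3(BJ)/def2-SVP in the gas phase and the energies are given in electronic energy, unless something else is named; a barrier is counted from the minimum at the reactant end of the path. Bond orders are Wiberg bond orders in the IAO basis and charges are IAO charges.

The two bonds to keep your eye on are C8-N6 and C1-N9. Make a stop on the climb and read off where those two bonds stand. In the calculation, at 24% of the stretch of the path in which the bonds change the electronic energy at B3LYP-D3(BJ)/def2-SVP in the gas phase is 8.4 kcal/mol above the minimum at the reactant end of the path, with C8-N6 at 1.85 Å (bond order 0.59), C1-N9 at 1.73 Å (0.69).

Now ask how high the path goes at its top. The climb comes out as a barrier of 8.7 kcal/mol in electronic energy above the minimum at the reactant end of the path at B3LYP-D3(BJ)/def2-SVP in the gas phase. Beside it stands a barrier of 11.9 kcal/mol in electronic energy above the minimum at the reactant end of the path at ωB97M-V/def2-TZVP//B3LYP-D3(BJ)/def2-SVP in the gas phase. The blind forecast of 30.0 kcal/mol for the barrier in electronic energy above the minimum at the reactant end of the path at B3LYP-D3(BJ)/def2-SVP in the gas phase came out 21.3 kcal/mol too high.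

Where on the path does the transition state lie? The transition state lies at 28% of the stretch of the path in which the bonds change. For the position, the blind forecast that the transition state would be early holds: judged by how far the bond changes have come, the transition state is early. And the overall shape of the path: the forecast that the path would run in one stage holds: the path has a single stage.

Do C8-N6 and C1-N9 change together or one after the other? Along the computed path, C8-N6 is half changed at 33% of the stretch of the path in which the bonds change. C1-N9 is half changed at 38% of that stretch. On the sequence, the blind forecast that C8-N6 would change before C1-N9 along the path stays open: the calculation does not settle it.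

Now go past the transition state and look at the same two carbon-nitrogen bonds again. Next, at 75% of the stretch of the path in which the bonds change the electronic energy at B3LYP-D3(BJ)/def2-SVP in the gas phase is 11.8 kcal/mol below the minimum at the reactant end of the path, with C8-N6 at 2.32 Å (bond order 0.10), C1-N9 at 2.29 Å (0.12). Mind that the point at 75% of that stretch is not the path's end: its energy stands 19.7 kcal/mol above the minimum at the product end of the path. The step as drawn has a -31.5 kcal/mol reaction energy in electronic energy between the minima at the two ends of the path at B3LYP-D3(BJ)/def2-SVP in the gas phase.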